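What has to be known before any number is trusted? The first thing is what stands on the reacting atoms. `C[C:7](C)=[C:9]=O.C[C:6]#[C:2]c1ccco1>>C[C:7]1(C)[C:9](=O)[C:6](C)=[C:2]1c1ccco1` C7 bears two methyl groups and is double-bonded to C9, and C9 bears the oxygen. C6 bears one methyl group, C2 bears the furan ring, and C6 and C2 are joined by a triple bond.

Does the product show which atom goes to which? It does: C7-C2 forms and C9-C6 forms, two new bonds. C7-C9 drops to a single bond, and C6-C2 is drawn as a double bond in the product. The product holds a ring of four carbons, with the two methyl groups on C7, the oxygen on C9 and the furan ring on C2. The step drawn here, read from left to right, is a [2+2] cycloaddition of a ketene with an alkyne to a cyclobutenone.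

The saddle point and the minima on both sides were optimised at B3LYP-D3(BJ)/def2-SVP, and every further level below is a single-point energy on those structures. Three things stay open. How high is the barrier? How much energy lies between the two ends of the path? And how far do both numbers differ from one level to the next? Energies are given in electronic energy at B3LYP-D3(BJ)/def2-SVP in the gas phase, unless something else is named, and a barrier is counted from the complex of the two partners.

How high, then, at the geometry's own level? The calculation finds a barrier of 19.5 kcal/mol in electronic energy above the complex of the two partners at B3LYP-D3(BJ)/def2-SVP in the gas phase. And between the two ends? The step has a reaction energy of -44.2 kcal/mol in electronic energy between the minima at the two ends of the path at B3LYP-D3(BJ)/def2-SVP in the gas phase.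

A sceptic next changes the basis set and keeps the functional. The result is a barrier of 20.0 kcal/mol in electronic energy above the complex of the two partners at B3LYP-D3(BJ)/def2-TZVP//B3LYP-D3(BJ)/def2-SVP in the gas phase. The reaction energy comes out as a reaction energy of -38.9 kcal/mol in electronic energy between the minima at the two ends of the path at B3LYP-D3(BJ)/def2-TZVP//B3LYP-D3(BJ)/def2-SVP in the gas phase. Going from B3LYP-D3(BJ)/def2-SVP to B3LYP-D3(BJ)/def2-TZVP//B3LYP-D3(BJ)/def2-SVP, in electronic energy in the gas phase, moves the barrier, counted from the complex of the two partners, by 0.5 kcal/mol, which counts as about the same.

Is the figure tied to one functional? Now the functional changes, and the basis set stays that of the geometry. Here the step shows a barrier of 17.7 kcal/mol in electronic energy above the complex of the two partners at PBE0-D3(BJ)/def2-SVP//B3LYP-D3(BJ)/def2-SVP in the gas phase. Its end points stand at a reaction energy of -53.5 kcal/mol in electronic energy between the minima at the two ends of the path at PBE0-D3(BJ)/def2-SVP//B3LYP-D3(BJ)/def2-SVP in the gas phase. Going from B3LYP-D3(BJ)/def2-SVP to PBE0-D3(BJ)/def2-SVP//B3LYP-D3(BJ)/def2-SVP, in electronic energy in the gas phase, lowers the barrier, counted from the complex of the two partners, by 1.8 kcal/mol.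

What does the other basis set give with this functional? The step now shows a barrier of 17.6 kcal/mol in electronic energy above the complex of the two partners at PBE0-D3(BJ)/def2-TZVP//B3LYP-D3(BJ)/def2-SVP in the gas phase. For the two ends, the calculation has a reaction energy of -49.0 kcal/mol in electronic energy between the minima at the two ends of the path at PBE0-D3(BJ)/def2-TZVP//B3LYP-D3(BJ)/def2-SVP in the gas phase. Going from B3LYP-D3(BJ)/def2-SVP to PBE0-D3(BJ)/def2-TZVP//B3LYP-D3(BJ)/def2-SVP, in electronic energy in the gas phase, lowers the barrier, counted from the complex of the two partners, by 1.9 kcal/mol.

Two further levels remain to be checked. What does the next one say, with another functional and another basis set at once? Computed there, the step has a barrier of 23.0 kcal/mol in electronic energy above the complex of the two partners at M06-2X/6-31G(d)//B3LYP-D3(BJ)/def2-SVP in the gas phase. Its companion figure is a reaction energy of -45.7 kcal/mol in electronic energy between the minima at the two ends of the path at M06-2X/6-31G(d)//B3LYP-D3(BJ)/def2-SVP in the gas phase. Going from B3LYP-D3(BJ)/def2-SVP to M06-2X/6-31G(d)//B3LYP-D3(BJ)/def2-SVP, in electronic energy in the gas phase, raises the barrier, counted from the complex of the two partners, by 3.5 kcal/mol.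

And the last, with one more functional on the basis set of the geometry? The step comes out with a barrier of 24.1 kcal/mol in electronic energy above the complex of the two partners at ωB97X-D/def2-SVP//B3LYP-D3(BJ)/def2-SVP in the gas phase. The two ends of the path are separated by a reaction energy of -50.4 kcal/mol in electronic energy between the minima at the two ends of the path at ωB97X-D/def2-SVP//B3LYP-D3(BJ)/def2-SVP in the gas phase. Going from B3LYP-D3(BJ)/def2-SVP to ωB97X-D/def2-SVP//B3LYP-D3(BJ)/def2-SVP, in electronic energy in the gas phase, raises the barrier, counted from the complex of the two partners, by 4.6 kcal/mol.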